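On seeing the two structures, the forecaster thought of a transfer of the ene type with an awkward hydrogen. What can be read off the drawing before any reasoning? The reaction is `C=N[C:4]([N:1]=[C:2]=O)=[CH2:5].C=[CH2:6]>>C=N/[C:4](=[N:1]/[C:2](=O)[CH:6]=C)[CH3:5]`. The small alkene gives up H6 from C6. C2-C6 forms, C5-H6 forms, and C6-H6 breaks. The reacting atoms H6, C6, C2, N1, C4 and C5 make a ring of six atoms at the transition state. To keep the names straight, partner A is `C=[CH2:6]`, which bears H6 and C6, and partner B is `C=N[C:4](=[CH2:5])[N:1]=[C:2]=O`, which bears N1, C2, C4 and C5.

The forecaster reasoned that H6 would be a vinylic hydrogen and that its bond to a doubly bonded carbon should be strong. It reasoned that the alkene keeps its double bond, so that nothing in that fragment would pay for the lost hydrogen. The forecaster judged the isocyanate carbon to be electrophilic, but it thought that this help would weigh less than the cost of the hydrogen. On the barrier, the forecaster expected a value above that of an ordinary ene reaction with an allylic hydrogen. It reasoned further that the strong bond should be stretched a good way before any stabilisation from the product side could arrive. From this the forecaster concluded that the transition state would be late. The new carbon-carbon bond was expected to be already fairly short there, and the bond from C6 to H6 was expected to be clearly stretched.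

What has to be known to test this? The geometry of the saddle point comes to mind at once, beginning with the carbon-carbon contact. The optimised structure has C2-C6 at 1.79 Å at the transition state, against C2-C6 at 1.49 Å at the product end of the path. On that distance, the blind forecast of 2.05 Å for C2-C6 at the transition state came out 0.26 Å too long.

How far has the hydrogen left its carbon? The saddle point shows C6-H6 at 1.25 Å, where the starting value is C6-H6 at 1.09 Å at the reactant end of the path. The blind forecast of 1.40 Å for C6-H6 at the transition state came out 0.15 Å too long, which counts as a hit. The receiving end is then C5-H6 at 1.60 Å.

Lengths alone do not tell how much bonding has changed, and for that a definition is needed: the charges are IAO charges and the bond orders are of Wiberg's kind, in the IAO basis, at B3LYP-D3(BJ)/def2-SVP. By this measure C2-C6 has made 57% of its change in bond order at the transition state, while C6-H6 has made 38% of its change in bond order. For the bond to the methylene carbon, C5-H6 has made 30% of its change in bond order. Over all three, the three forming and breaking bonds have made 42% of their change in bond order on average. Where along the path does that put the saddle point? The blind forecast that the transition state would be late does not hold: the saddle point is central.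

Which partner pays for reaching this geometry? An energy is now needed, and with it a convention: what follows is electronic energy at ωB97M-V/def2-TZVP on geometries from B3LYP-D3(BJ)/def2-SVP in the gas phase wherever nothing else is named, with each barrier counted from the complex of the two partners. In the calculation, the electronic distortion energy of partner A at B3LYP-D3(BJ)/def2-SVP in the gas phase, 23.6 kcal/mol, is smaller than that of partner B, 40.9 kcal/mol. Set against these costs is an electronic interaction energy of -25.8 kcal/mol between the two distorted partners at the transition state at B3LYP-D3(BJ)/def2-SVP in the gas phase.

What does the far side of the path return? Between its ends the calculation finds a -17.2 kcal/mol reaction energy in electronic energy between the minima at the two ends of the path at ωB97M-V/def2-TZVP//B3LYP-D3(BJ)/def2-SVP in the gas phase.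

How high is the climb itself, and how much does the answer depend on the functional? One functional yields a barrier in electronic energy above the complex of the two partners at M06-2X/def2-TZVP//B3LYP-D3(BJ)/def2-SVP in the gas phase that comes to 48.9 kcal/mol. The reference value is a barrier in electronic energy above the complex of the two partners at ωB97M-V/def2-TZVP//B3LYP-D3(BJ)/def2-SVP in the gas phase that comes to 48.0 kcal/mol. As for the height, the blind forecast of 44.0 kcal/mol for the barrier in electronic energy above the complex of the two partners at ωB97M-V/def2-TZVP//B3LYP-D3(BJ)/def2-SVP in the gas phase came out 4.0 kcal/mol too low.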